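Bonds to make and break in `C[C:8](C)([O:7]N)[CH2:4][NH2:9]>>C[C:8](C)([NH2:9])[CH2:4][O:7]N`: C8-N9 and C4-O7 form, C8-O7 and C4-N9 break. In this step a carbon-nitrogen bond forms, a carbon-oxygen bond forms, a carbon-nitrogen bond breaks and a carbon-oxygen bond breaks; the steps of its class, steps that start from one molecule, taken from two public data sets and computed anew, all share this pattern of bonds between the same elements. For the class it counts which bonds change and which of them share an atom, nothing else in the molecule; no member has more than 10 non-hydrogen atoms.

The reactant is an open chain of seven non-hydrogen atoms, neutral as drawn, with no formal charge on any atom. C8 carries two methyl groups, the methylene carbon C4 and O7, and it has no hydrogen. C4 has two hydrogens, and its remaining bond goes to N9. N9 is a primary amino nitrogen, with two hydrogens and C4 as its one carbon neighbour. O7 has two neighbours, C8 and a terminal amino nitrogen, which gives the reactant an oxygen-nitrogen single bond. The bonded sequence O7, C8, C4, N9 puts O7 and N9 on adjacent carbons. At the saddle point the reacting atoms form a ring of four atoms. In the product C8 bears the amino group of N9 in place of O7, and C4 bears O7 with its terminal amino nitrogen in place of N9.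

Both barriers are electronic energies in the gas phase, counted from the minimum at the reactant end of the path, on geometries from B3LYP-D3(BJ)/def2-SVP. Between M06-2X/def2-TZVP and ωB97M-V/def2-TZVP this step's barrier moves by -1.4 kcal/mol: from 85.4 kcal/mol to 84.0 kcal/mol. Among the 107 steps of its class computed alike the median move is -2.1 kcal/mol; between -3.6 kcal/mol and -0.8 kcal/mol lie eight of ten: this step lies inside that span. The barrier at ωB97M-V/def2-TZVP of a next step computed alike is estimated by its barrier at M06-2X/def2-TZVP with the class's median added, give or take 1.5 kcal/mol: the sum lay that near in eight of ten or more of the steps counted. With nothing added this step's barriers at M06-2X/def2-TZVP and at ωB97M-V/def2-TZVP lie 1.4 kcal/mol apart; with the median added the sum reads 83.3 kcal/mol and misses by 0.7 kcal/mol: within the allowance. This step is itself among the 107 steps counted.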